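What sits on the reacting atoms? In the reactant `C=C[C:7](=O)[CH2:1][CH:4](C)C`, C7 is a carbonyl carbon that carries a vinyl group on one side and the methylene carbon C1 on the other. C1 is bonded to C4, and C4 bears two methyl groups and the hydrogen H4.

Which bonds have to change? The products are `C[C:4](C)=[CH2:1]` and `C=C[CH:7]=O`. C1-C7 breaks, and this divides the carbon skeleton into two molecules. C4-H4 breaks and C7-H4 forms, so H4 stands on the carbonyl carbon in the aldehyde product. C4-C1 rises to a double bond in the alkene. The four atoms H4, C4, C1 and C7 make up a ring of four at the saddle point.

What would one expect from these drawings alone? The forecaster reasoned that a closed-shell hydrogen transfer inside a ring of four atoms is geometrically and electronically unfavourable, so the barrier should be very high. It thought that the two methyl groups on C4 would help the developing alkene only slightly. The forecaster argued that the vinyl group is conjugated with the carbonyl group in the reactant as well, so it should bring little further gain. The forecaster pictured H4 between its two carbons but somewhat closer to C7, and it reasoned that the breaking bond to C4 should be further along than the forming bond to C7.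

Where does H4 stand at the saddle point? The calculation gives C7-H4 at 1.23 Å and C4-H4 at 1.70 Å and C1-C7 at 1.72 Å at the transition state. On the forming bond, the forecast of 1.40 Å for C7-H4 came out 0.17 Å too long. On the breaking bond, the forecast of 1.50 Å for C4-H4 came out 0.20 Å too short.

How far has each bond come? A word on the measures: the charges are IAO charges and the bond orders are of Wiberg's kind, in the IAO basis, at B3LYP-D3(BJ)/def2-SVP on the data set's geometries. For the two bonds to hydrogen the calculation gives this much: C4-H4 has made 78% of its change in bond order at the transition state, and C7-H4 has made 70% of its change in bond order. On which of these two is further along: the blind forecast that C4-H4 would be further along than C7-H4 at the transition state has the numbers leaning in its favour: they put C4-H4 ahead, though not by enough on every measure for a firm call.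

What of the carbon-carbon bond that has to break? Here C1-C7 has made 31% of its change in bond order at the transition state, and at the transition state, C4-H4 is further along than C1-C7. The same holds against the forming bond: at the transition state, C1-C7 is less advanced than C7-H4. The calculation also finds C4-C1 with a bond order of 1.15 at the transition state.

Does the saddle point look like one side or the other? Averaged over the bonds, the three forming and breaking bonds have made 60% of their change in bond order on average, and the transition state is central. The spread among the bonds is expressed by a synchronicity of 0.76 at the transition state.

Where does the charge sit in the ring of four? The calculation puts a charge of -0.32 e on C1 at the transition state and a charge of 0.25 e on C7.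

How high is the barrier? The convention comes next: unless something else is named, an energy here is an electronic energy at B3LYP-D3/TZVP in the gas phase, and a barrier is counted from the reactant as the data set optimised it on its own. The energies are the RGD1 data set's own, at B3LYP-D3/TZVP; the set assigned the saddle point to this reaction with a trained classifier and reports no path followed from it at a DFT level; bond orders and charges are ours, at B3LYP-D3(BJ)/def2-SVP on the data set's geometries. The calculation gives a 72.5 kcal/mol barrier in electronic energy at B3LYP-D3/TZVP in the gas phase (above the reactant as the data set optimised it on its own). On that height, the blind forecast of 76.0 kcal/mol for the barrier in electronic energy at B3LYP-D3/TZVP in the gas phase (above the reactant as the data set optimised it on its own) came out 3.5 kcal/mol too high.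

How do the two sides compare? The calculation gives a reaction energy of 23.7 kcal/mol in electronic energy at B3LYP-D3/TZVP in the gas phase (between the molecules of the two sides, each as the data set optimised it on its own). For the way back, alkene and aldehyde face a reverse barrier of 48.8 kcal/mol in electronic energy at B3LYP-D3/TZVP in the gas phase (above the separate products, each as the data set optimised it on its own).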